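Step for these notes, with labels on the reacting atoms: `CS[C:9](=[S:4])[O:3][c:1]1ccccc1C(=O)C(F)(F)F>>CS[C:9]([S:4][c:1]1ccccc1C(=O)C(F)(F)F)=[O:3]`. On the left side, C1 is a benzene ring carbon bearing O3, and the adjacent ring carbon carries a trifluoroacetyl group. As drawn, from left to right, this step is a 1,3 shift of an aryl group from oxygen to sulfur in O-aryl thiono compounds. The other four ring positions carry hydrogen. The trifluoroacetyl group is a ketone carbonyl joined to the ring on one side and on the other to a carbon bearing three fluorines. O3 is a bridging oxygen in the reactant, singly bonded to C1 and to C9. C9 is a thiocarbonyl carbon: it holds S4 through a double bond, and its remaining substituent is a methylthio group, attached through sulfur. S4 is a terminal sulfur, bonded to C9 alone. The molecule is neutral, with no formal charges anywhere, and both sides of the arrow are isomers: one molecule goes in and one comes out. In the product, C1 bears S4 in place of O3: C1-S4 forms and C1-O3 breaks. S4 is now the bridging atom between the ring and C9, and C9-S4 drops to a single bond. O3 is now a terminal carbonyl oxygen on C9, and O3-C9 rises to a double bond. Electronic energies in the gas phase, barriers from the reactant at its lowest located minimum; both levels on geometries from B3LYP-D3(BJ)/def2-SVP. This step's barrier is 38.6 kcal/mol at M06-2X/def2-TZVP and 36.4 kcal/mol at ωB97M-V/def2-TZVP: it moves by -2.2 kcal/mol. In its class the 253 steps computed alike have a median move of -2.6 kcal/mol; eight of ten are found in the span from -2.8 kcal/mol to -2.4 kcal/mol: this step lies over the upper end of that span. The ωB97M-V/def2-TZVP barrier of a next step computed alike is estimated from its M06-2X/def2-TZVP barrier by adding the class's median, and 0.2 kcal/mol is the allowance: among the steps counted the allowance covered eight of ten or more. The bare distance between this step's two barriers is 2.2 kcal/mol; counting the median in, the sum is 36.0 kcal/mol, the distance 0.4 kcal/mol: outside the allowance. This step is one of the 253 steps counted.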